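`FC(F)(F)[CH2:1][C:3][Cl:4]`

For a chemist planning this step, the work comes down to one hydrogen: the bond H1-C3 has to be made and the bond H1-C1 has to be broken. The step as drawn is `FC(F)(F)[CH2:1][C:3][Cl:4]>>FC(F)(F)/[CH:1]=[CH:3]/[Cl:4]`. Take the left side atom by atom. C1 carries the trifluoromethyl group, H1 and a second hydrogen, and it is joined to C3. C3 has just two neighbours, C1 and Cl4, and it is the carbene centre. On the right side the former H1 sits on C3, C1 keeps the trifluoromethyl group and its other hydrogen, and C3 keeps Cl4. Count the hydrogens: C1 holds two on the left and one on the right, while C3 holds none on the left and one on the right. C1 and C3 each end up with three neighbours, so C1-C3 rises to a double bond. Nothing else passes from one atom to another: Cl4 stays on C3, and the three fluorines stay on their carbon.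

The step drawn here, read from left to right, is a 1,2-shift of hydrogen in a singlet carbene.

A chemist reading this wants to know where H1 stands in the middle of the move and what the move costs. Every figure from here on needs its terms: barriers are counted from the minimum at the reactant end of the path; unless something else is named they are given in electronic energy, in the gas phase, at B3LYP-D3(BJ)/def2-SVP. Likewise, bond orders are Wiberg bond orders in the IAO basis.

Now follow H1 from C1 across to C3. The path runs in one stage. Where does the transition state lie? The transition state comes at 54% of the stretch of the path in which the bonds change. Judged by how far the bond changes have come, the transition state is central. What do H1-C3 and H1-C1 look like at that spot? At 54% of the stretch of the path in which the bonds change the electronic energy at B3LYP-D3(BJ)/def2-SVP in the gas phase is 15.7 kcal/mol above the minimum at the reactant end of the path, with H1-C3 at 1.33 Å (bond order 0.45), H1-C1 at 1.31 Å (0.45).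

How high is that climb for H1? The calculation gives a barrier of 15.7 kcal/mol in electronic energy above the minimum at the reactant end of the path at B3LYP-D3(BJ)/def2-SVP in the gas phase. Beside it stands a barrier of 16.0 kcal/mol in electronic energy above the minimum at the reactant end of the path at ωB97M-V/def2-TZVP//B3LYP-D3(BJ)/def2-SVP in the gas phase.

Then the bond to look at is H1-C1, and at 97% of the stretch of the path in which the bonds change the electronic energy at B3LYP-D3(BJ)/def2-SVP in the gas phase is 13.3 kcal/mol below the minimum at the reactant end of the path, with H1-C3 at 1.14 Å (bond order 0.88), H1-C1 at 1.73 Å (0.05). The point at 97% of that stretch is not the path's end: its energy stands 47.6 kcal/mol above the minimum at the product end of the path. The step has a reaction energy in electronic energy between the minima at the two ends of the path at B3LYP-D3(BJ)/def2-SVP in the gas phase that comes to -60.9 kcal/mol.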